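The question asks what barrier the step `COC(=O)[N:4]=[N+:9]=[N-:3].COC(=O)OC[C:1]#[CH:7]>>COC(=O)OC[c:1]1[n:3][n:9][n:4](C(=O)OC)[cH:7]1` has at each of three levels of theory when the structures come from one optimisation.

Two bonds have to be made, N4-C7 and N3-C1, and none is broken outright. C7-C1 is drawn as a triple bond in the alkyne and as a ring bond in the product, and N9-N3 and N4-N9 are each drawn as a double bond in the azide and as a ring bond in the product. N4 carries the methoxycarbonyl group, C1 carries the methylene group with the carbonate, and C7 carries the hydrogen. The product holds a five-membered ring with three nitrogen atoms in a row. As drawn, from left to right, this step is a 1,3-dipolar cycloaddition of an azide to an alkyne.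

The saddle point and the minima on both sides were optimised at B3LYP-D3(BJ)/def2-SVP; M06-2X/6-31G(d) and M06-2X/def2-TZVP are single points on those same structures. Three questions are open. How high is the barrier at the level of the optimisation? What do the two single-point levels give for this saddle point? By how much does each of them differ from the optimisation level?

For the energies, the level is B3LYP-D3(BJ)/def2-SVP in the gas phase, the energies are given in electronic energy and a barrier is counted from the separated molecules, unless something else is named. Between the separated azide and alkyne and the product stands the saddle point, and the optimisation assigns it a barrier of 12.4 kcal/mol at B3LYP-D3(BJ)/def2-SVP in the gas phase, in electronic energy, above the separated molecules. The first single point on those structures gives a barrier of 17.2 kcal/mol at M06-2X/6-31G(d)//B3LYP-D3(BJ)/def2-SVP in the gas phase, in electronic energy, above the separated molecules. With the other basis set, the saddle point has a barrier of 21.9 kcal/mol at M06-2X/def2-TZVP//B3LYP-D3(BJ)/def2-SVP in the gas phase, in electronic energy, above the separated molecules.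

Now the whole step, from the two molecules to the ring. The optimisation level assigns it a -71.8 kcal/mol reaction energy at B3LYP-D3(BJ)/def2-SVP in the gas phase, in electronic energy, between the separate, relaxed molecules of the two sides. The first single-point level has a -76.5 kcal/mol reaction energy at M06-2X/6-31G(d)//B3LYP-D3(BJ)/def2-SVP in the gas phase, in electronic energy, between the separate, relaxed molecules of the two sides. For the second, the step comes out with a -67.2 kcal/mol reaction energy at M06-2X/def2-TZVP//B3LYP-D3(BJ)/def2-SVP in the gas phase, in electronic energy, between the separate, relaxed molecules of the two sides.

That leaves the third question, taken in the same order of levels. For the first single-point level, from B3LYP-D3(BJ)/def2-SVP to M06-2X/6-31G(d)//B3LYP-D3(BJ)/def2-SVP the barrier, counted from the separated molecules, rises by 4.8 kcal/mol; both barriers are in electronic energy in the gas phase. For the second, from B3LYP-D3(BJ)/def2-SVP to M06-2X/def2-TZVP//B3LYP-D3(BJ)/def2-SVP the barrier, counted from the separated molecules, rises by 9.5 kcal/mol; both barriers are in electronic energy in the gas phase.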